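Question: what barrier and what transition state belong to the step `O=[C:8]1[CH2:3][C@@H:9](c2ccccn2)[CH2:6]1>>O=[C:8]=[CH2:3].c1ccc([CH:9]=[CH2:6])nc1`?

The forecaster pictured a thermal split of the four-membered ring into a fragment from C8 and C3 and a fragment from C9 and C6. The ring as drawn is made of C8, C3, C9 and C6. C8 bears the carbonyl oxygen, C9 bears the pyridyl ring, and C3 and C6 are methylene carbons. C3-C9 and C6-C8 break, C3-C8 rises to a double bond, and C9-C6 rises to a double bond. As drawn, from left to right, this step is a [2+2] cycloreversion of a cyclobutanone to a ketene and an alkene.

The forecaster reasoned that a fully synchronous split would be forbidden, so the transition state should be strongly asynchronous. It expected C3-C9 to stretch ahead of C6-C8. It reasoned that stretching C3-C9 would place odd-electron or anionic character on C3 next to the carbonyl carbon, and that this character could spread onto oxygen. The forecaster argued that the pyridyl ring on C9 should stabilize radical or cationic character at that end. With a plain methylene on the carbonyl carbon, C6-C8 should have no such help and should lag. The forecaster reasoned that the barrier should be high because two carbon-carbon bonds would have to break before the new pi systems were in place. It expected the pyridyl ring to lower that barrier appreciably. The forecaster concluded that a fragmentation endothermic overall should have a late transition state close to the separating fragments.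

The calculation starts from the closed ring, with a C3-C9 distance of 1.57 Å at the reactant end of the path and a C6-C8 distance of 1.53 Å. The optimised saddle point has a C3-C9 distance of 2.75 Å at the transition state. The forecast of 2.35 Å for C3-C9 is 0.40 Å shorter than the calculated value. The same structure has a C6-C8 distance of 1.72 Å. The forecast of 1.95 Å for C6-C8 is 0.23 Å longer than the calculated value.

For the bonding, charges are IAO charges and bond orders are Wiberg bond orders in the IAO basis, at B3LYP-D3(BJ)/def2-SVP. The two ring bonds that break show a bond order of 0.21 for C3-C9 at the transition state and a bond order of 0.65 for C6-C8. Beside these stand a bond order of 1.46 for C3-C8 and a bond order of 1.26 for C9-C6. C3-C9 stands at 79% of its change in bond order, and C6-C8 stands at 33% of its change in bond order. The two breaking bonds have made 56% of their change in bond order on average, and the step has a synchronicity of 0.59 at the transition state. As to the position of the saddle point on the path, the blind forecast that the transition state would be late does not hold: this is a central transition state.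

The energies come next. What follows is electronic energy at ωB97M-V/def2-TZVP on geometries from B3LYP-D3(BJ)/def2-SVP in the gas phase wherever nothing else is named, with each barrier counted from the reactant at its lowest located minimum. The step as a whole has a reaction energy in electronic energy between the separate, relaxed molecules of the two sides at ωB97M-V/def2-TZVP//B3LYP-D3(BJ)/def2-SVP in the gas phase that comes to 26.4 kcal/mol. For the climb to the saddle point, the computed result is a barrier in electronic energy above the reactant at its lowest located minimum at ωB97M-V/def2-TZVP//B3LYP-D3(BJ)/def2-SVP in the gas phase that comes to 52.3 kcal/mol. The blind forecast of 48.0 kcal/mol for the barrier in electronic energy above the reactant at its lowest located minimum at ωB97M-V/def2-TZVP//B3LYP-D3(BJ)/def2-SVP in the gas phase lies 4.3 kcal/mol under the calculated value.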